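The bonds to be made and broken in `CC(C)([N+](=O)[O-])[C:3]#[CH:5].C[S:8][OH:1]>>CC(C)([N+](=O)[O-])/[CH:3]=[CH:5]/[S@@:8](C)=[O:1]` are C3-H1 and C5-S8, which form, and O1-H1, which breaks. As drawn, from left to right, this step is a syn addition of a sulfenic acid to an alkyne over five centres, giving the vinyl sulfoxide. The alkyne `[CH:5]#[C:3]C(C)(C)[N+](=O)[O-]` is terminal: C5 carries one hydrogen, and C3 is joined to a saturated carbon bearing two methyl groups and a nitro group. The partner `C[S:8][OH:1]` is methanesulfenic acid, in which S8 carries a methyl group and a single bond to O1, and O1 carries H1. Hydrogen H1 is delivered to the internal alkyne carbon C3, and sulfur S8 to the terminal carbon C5. C3-C5, a triple bond in the alkyne, is a double bond in the product, with S8 and the saturated carbon trans across it. S8 now bears three groups, the methyl group, C5 and a doubly bonded O1, and is drawn as a stereocentre. On geometries from B3LYP-D3(BJ)/def2-SVP throughout: electronic energies in the gas phase, with barriers from the separated molecules. At B3LYP-D3(BJ)/def2-SVP this step's barrier is 5.4 kcal/mol, at B3LYP-D3(BJ)/def2-TZVP 7.1 kcal/mol: a move by +1.7 kcal/mol. Computed alike, 338 steps of its class show a median move of +1.7 kcal/mol; the middle eight tenths reach from +1.2 kcal/mol to +2.8 kcal/mol: this step lies inside that span. The class's median added to the barrier at B3LYP-D3(BJ)/def2-SVP estimates the barrier at B3LYP-D3(BJ)/def2-TZVP for a next step computed alike, 1.1 kcal/mol being the allowance: among the steps counted the allowance covered eight of ten or more. Left as it stands, this step's 5.4 kcal/mol at B3LYP-D3(BJ)/def2-SVP lies 1.7 kcal/mol from its barrier at B3LYP-D3(BJ)/def2-TZVP; counting the median in, the sum is 7.1 kcal/mol, the distance 0.0 kcal/mol: within the allowance. This step is itself among the 338 steps counted.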